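Which bonds change when the silyl group on this chlorophenyl-substituted cyclopentadiene changes carbon, and how high is the barrier?

The groups at the reacting atoms can be read straight off the reaction as drawn: `C[SiH:8](C)[C@H:5]1[CH:1]=[CH:9][CH:6]=[C:4]1c1ccc(Cl)cc1>>C[SiH:8](C)[C@@:4]1(c2ccc(Cl)cc2)[CH:5]=[CH:1][CH:9]=[CH:6]1`. As drawn, from left to right, this step is a [1,5]-sigmatropic shift of a silyl group around a cyclopentadiene ring.

C5 is the one saturated ring carbon of the reactant. It bears a hydrogen and the dimethylsilyl group, whose silicon, Si8, carries two methyl groups and a hydrogen of its own. On one side of C5 stands C4, a ring carbon with no hydrogen: it bears a para-chlorophenyl group and is doubly bonded to C6. On the other side of C5 stands C1, doubly bonded to C9. A single bond joins C9 to C6, and the five-membered ring runs C5, C1, C9, C6, C4. C1, C9 and C6 each bear one hydrogen. Silicon and the aryl group therefore stand on neighbouring ring carbons.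

At silicon, Si8-C5 breaks and Si8-C4 forms. In the ring, C4-C6 drops to a single bond and C5-C1 rises to a double bond. Further round, C9-C1 drops to a single bond and C6-C9 rises to a double bond. The bond from C4 to the aryl ring stays in place, and the silicon keeps its two methyl groups and its hydrogen. In the product, C4 is the saturated ring carbon, with silicon and the aryl group on the one atom, and C5 bears its hydrogen and no silicon.

Barriers from the reactant at its lowest located minimum, in electronic energy, in the gas phase, on geometries optimised at B3LYP-D3(BJ)/def2-SVP. Between B3LYP-D3(BJ)/def2-SVP and ωB97M-V/def2-TZVP this step's barrier moves by -2.0 kcal/mol: from 16.9 kcal/mol to 14.9 kcal/mol. Of its class 212 steps are computed alike: for them that move has a median of -1.7 kcal/mol, and eight of ten lie between -2.6 kcal/mol and -1.3 kcal/mol: this step lies inside that span. For a next step of this class computed alike: add the class's median to the barrier at B3LYP-D3(BJ)/def2-SVP and allow for 0.9 kcal/mol: so near the sum came to the barrier at ωB97M-V/def2-TZVP in eight of ten or more of these steps. This step's own sum, 15.2 kcal/mol, misses its barrier at ωB97M-V/def2-TZVP by 0.3 kcal/mol: within the allowance.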